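`OC[C:2](/[CH:5]=[CH:7]\[CH:4]=[CH2:1])=[CH2:8]>>OC[C:2]1=[CH:5][CH:7]=[CH:4][CH2:1][CH2:8]1`

`O=C(C(F)(F)F)[C:2](/[CH:5]=[CH:7]\[CH:4]=[CH2:1])=[CH2:8]>>O=C(C(F)(F)F)[C:2]1=[CH:5][CH:7]=[CH:4][CH2:1][CH2:8]1`

The two reactions shown share their class: either one, taken from left to right as drawn, is a 6 pi electrocyclic ring closure.

The single change between the two structures is the group on C2: a hydroxymethyl group in the hydroxymethyl member, a trifluoroacetyl group in the trifluoroacetyl member. On the left-hand side of each reaction stands an open chain of six carbon atoms, running C1, C4, C7, C5, C2, C8, with three carbon-carbon double bonds that alternate with two single bonds. On the right-hand side stands a six-membered carbon ring with two double bonds. In both members, C1-C8 forms between the two chain ends and closes the ring. C1-C4, C5-C7 and C2-C8 each drop to a single bond, while C4-C7 and C2-C5 each rise to a double bond. The changed group is bonded to C2 on both sides, through its methylene carbon in the hydroxymethyl member and through its carbonyl carbon in the trifluoroacetyl member. C2 is itself an atom whose bonds change, and its neighbour C8 is one end of the new bond.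

Only the medium changes; the reaction energies stay electronic and at B3LYP-D3(BJ)/def2-SVP; both reaction energies are defined alike: the difference between the reactant and the product, each at its lowest located minimum, with the left-hand side subtracted; the four numbers rest on the structures optimised in the gas phase; which member has the lower, that is the more negative, reaction energy is said only for differences above 1.0 kcal/mol. In the gas phase, -20.1 kcal/mol is computed as the reaction energy of the hydroxymethyl member, -26.5 kcal/mol as that of the trifluoroacetyl member; the trifluoroacetyl member's reaction energy is the lower of the two, by 6.4 kcal/mol. The hydroxymethyl member has a reaction energy of -20.0 kcal/mol in a conductor-like polarizable continuum model of toluene, the trifluoroacetyl member one of -26.6 kcal/mol: the trifluoroacetyl member is lower in reaction energy by 6.6 kcal/mol. The difference, the trifluoroacetyl member's reaction energy less the hydroxymethyl member's, is itself a reaction energy: that of a formal exchange, the trifluoroacetyl member's reaction run forwards and the hydroxymethyl member's run backwards. The hydroxymethyl member's reaction energy shifts by +0.1 kcal/mol between the gas phase and the conductor-like model of toluene; the trifluoroacetyl member's shifts by -0.1 kcal/mol; the difference between the two changes by 0.2 kcal/mol, from -6.4 kcal/mol to -6.6 kcal/mol. In this class, where 108 pairs of 88 reactions are counted, one reaction energy shifts by 0.2 kcal/mol and a pair's difference by 0.1 kcal/mol (median sizes); in eight pairs out of ten the difference changes by 0.3 kcal/mol at most; a lower member is named in the gas phase in 81 pairs; in the conductor-like model of toluene that member stays lower in 77, gives way in none, and the call is too close in 4; this pair is part of that count. In the case of one more pair from this class, estimate the difference in the conductor-like model of toluene by the one in the gas phase; eight times out of ten the two lie within 0.3 kcal/mol; in 77 of the 81 ranked pairs the lower member stays the same; for a single reaction energy the median shift is 0.2 kcal/mol, two times the difference's 0.1 kcal/mol or more; whether the continuum model is right in itself, these counts do not say. For this pair the rule is off by 0.2 kcal/mol, a miss within the 0.3 kcal/mol that covers eight pairs in ten; and the trifluoroacetyl member keeps the lower reaction energy from the gas phase to the conductor-like model of toluene.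

How often such an estimate holds was counted on some computed cases of the class; for further cases it may hold less often.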